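Start with what the forecaster could see, and what it could not. It had the structures, the bonds that change, the level and the medium. It had no number from the calculation. You now get the same view: `CO[C:1](=[CH2:2])/[CH:4]=[CH:8]/CCC/[CH:5]=[CH:3]/C>>CO[C:1]1=[CH:4][C@@H:8]2CCC[C@@H:5]2[C@@H:3](C)[CH2:2]1`.

The step drawn here, read from left to right, is an intramolecular Diels-Alder reaction.

What can you read off the drawing? A methoxy group sits on C1, which carries the methylene end C2 and is joined to C4. C4 is double-bonded to C8. A chain of three methylene groups links C8 to C5, and C5 is double-bonded to C3, which bears a methyl group. Two bonds form, C2-C3 and C8-C5. C1-C4 rises to a double bond, while C2-C1, C4-C8 and C3-C5 each drop to a single bond. The product has a six-membered ring fused to a five-membered ring, and the three methylene groups belong to the five-membered ring. The path we follow here is the cis one.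

How high should the barrier be? The forecaster reasoned that the methoxy group should push electron density toward C2. It also reasoned that alkyl groups alone would leave the alkene between C5 and C3 unactivated. The barrier should then sit in the range of an ordinary thermal cycloaddition of hydrocarbon partners. The forecaster expected the three-carbon tether to lower it through preorganisation, and it expected the folding of that tether and the cost of reaching the reactive conformer to raise it.

Which bond should be the shorter one? The forecaster reasoned that the tether would hold C8 and C5 close, so C8-C5 should be the shorter bond. It expected C2-C3 to be the longer one because that bond would be more remote and hindered by the methyl group. The forecaster judged that both bonds would be short of formed and the four-carbon unit only partly flattened. It concluded that the transition state would be central.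

Now to the calculation. Energies are given in electronic energy at ωB97M-V/def2-TZVP//B3LYP-D3(BJ)/def2-SVP in the gas phase and a barrier is counted from the reactant at its lowest located minimum, unless something else is named. How high is the climb? The calculation gives a barrier that comes to 33.0 kcal/mol above the reactant at its lowest located minimum, in electronic energy at ωB97M-V/def2-TZVP//B3LYP-D3(BJ)/def2-SVP in the gas phase. The blind forecast of 25.0 kcal/mol for the barrier in electronic energy above the reactant at its lowest located minimum at ωB97M-V/def2-TZVP//B3LYP-D3(BJ)/def2-SVP in the gas phase turned out 8.0 kcal/mol too low.

The whole step comes out at a reaction energy of -37.2 kcal/mol between the reactant and the product, each at its lowest located minimum, in electronic energy at ωB97M-V/def2-TZVP//B3LYP-D3(BJ)/def2-SVP in the gas phase. The saddle point on the way has a single imaginary frequency of 509i cm-1, and along the path the bonds change in one stage.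

What about the geometry? Take the bond from the methylene end to the methyl-bearing carbon. The optimised structures have a C2-C3 distance of 1.53 Å at the product end of the path and a C2-C3 distance of 2.19 Å at the transition state. The forecast of 2.40 Å for C2-C3 turned out 0.21 Å too long.

Then comes the bond that closes the five-membered ring. Here the path gives a C8-C5 distance of 1.56 Å at the product end of the path and a C8-C5 distance of 2.27 Å at the transition state. The forecast of 2.15 Å for C8-C5 turned out 0.12 Å too short, which counts as a hit. Set side by side, C8-C5 at the transition state, 2.27 Å, is longer than C2-C3, 2.19 Å. The forecast that C8-C5 would be the shorter bond does not hold.

Next, the bonding itself. The bond orders are of Wiberg's kind, in the IAO basis and the charges are IAO charges, at B3LYP-D3(BJ)/def2-SVP. The two forming bonds show C2-C3 with a bond order of 0.40 at the transition state and C8-C5 with a bond order of 0.34. Along the four-carbon unit, the saddle point has C2-C1 with a bond order of 1.41, C1-C4 with a bond order of 1.32 and C4-C8 with a bond order of 1.49. That leaves C3-C5 with a bond order of 1.47.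

What does that come to as progress? C2-C3 stands at 40% of its change in bond order, and C8-C5 stands at 35% of its change in bond order. The two forming bonds have made 38% of their change in bond order on average, with a synchronicity of 0.93 at the transition state. As to the look of the saddle point, the blind forecast that the transition state would be central does not hold: the transition state is early.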